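`C[N:2](C)[NH:7][CH2:4][C:1](=O)O`

Two methyl groups sit on N2 of the reactant, `C[N:2](C)[NH:7][CH2:4][C:1](=O)O`. Its neighbour N7 bears one hydrogen, C4 is a methylene carbon, and C1 is the carbon of a carboxylic acid group, with a carbonyl oxygen and a hydroxyl group on it. The four atoms are linked in an open chain: N2 to N7, N7 to C4, C4 to C1. The step as drawn is `C[N:2](C)[NH:7][CH2:4][C:1](=O)O>>[NH:7]=[CH2:4].C[N:2](C)[C:1](=O)O`. By its class are meant the steps of two public data sets, computed anew, that share its pattern of bonds formed, broken and changed in order between the same elements.

How many molecules come out of this one? Two: `C=N`, which is methanimine, and `CN(C)C(=O)O`, which is dimethylcarbamic acid.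

Which bonds are lost? Two bonds break, and they are the two outer links of the chain: N2-N7 breaks and C4-C1 breaks.

What becomes of the middle link? C4-N7 rises to a double bond, and this bond is all that joins C4 and N7 in the small product.

What joins the two ends of the chain? One new bond, N2-C1, forms in the same step. In the second product the dimethylamino nitrogen N2 now stands on C1, in the place that C4 held in the reactant, and the carbonyl oxygen and the hydroxyl group remain on C1.

Does any hydrogen change its atom? As drawn, none does. The hydrogen on N7, the two on C4 and the one on the hydroxyl oxygen all stay where they are, and so do the methyl groups on N2.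

What shape do the reacting atoms take on the way? At the saddle point N2, N7, C4 and C1 form a ring of four atoms.

On geometries from B3LYP-D3(BJ)/def2-SVP throughout: electronic energies in the gas phase, with barriers from the minimum at the reactant end of the path.

Between M06-2X/def2-TZVP and ωB97M-V/def2-TZVP this step's barrier moves by -0.8 kcal/mol: from 67.2 kcal/mol to 66.4 kcal/mol.

The class's own record, 48 steps computed alike: a median move of -1.0 kcal/mol, eight of ten from -1.9 kcal/mol to 0.0 kcal/mol: this step lies inside that span.

In eight of ten or more of these steps the class's median, added to the barrier at M06-2X/def2-TZVP, gave the barrier at ωB97M-V/def2-TZVP to within 1.0 kcal/mol: on a next step of the class computed alike allow for that much.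

For this step the sum is 66.2 kcal/mol and the barrier at ωB97M-V/def2-TZVP 66.4 kcal/mol: 0.2 kcal/mol apart, within the allowance; taken as it is, the barrier at M06-2X/def2-TZVP misses that at ωB97M-V/def2-TZVP by 0.8 kcal/mol; this step is itself among the 48 steps counted.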